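Student: In `N#CC[N:8]=[N+:2]=[N-:5].COC(OC)[CH:4]=[CH2:7]>>COC(OC)[C@H:4]1[N:8](CC#N)[N:2]=[N:5][CH2:7]1`, which bonds have to be made and which broken between the labelled atoms?

Tutor: N8-C4 forms, joining the substituted alkene carbon to the substituted azide nitrogen, and N5-C7 forms, joining the methylene end to the terminal azide nitrogen; N8-N2 drops to a single bond, and C4-C7 drops to a single bond. The step drawn here, read from left to right, is a 1,3-dipolar cycloaddition of an azide to an alkene. `N#CC[N:8]=[N+:2]=[N-:5]` is an organic azide, a chain of three nitrogens, N8, N2 and N5, with a formal positive charge on the central N2 and a formal negative charge on the terminal N5; N8 bears a cyanomethyl group. `[CH2:7]=[CH:4]C(OC)OC` is the alkene: C4 and C7 share the double bond, C7 is a methylene end, and C4 bears a carbon with two methoxy groups, a dimethyl acetal. The other side holds one molecule, `COC(OC)[C@@H:4]1[CH2:7][N:5]=[N:2][N:8]1CC#N`, a five-membered ring of three nitrogens and two carbons, with no formal charges. Every pair of atoms bonded in the reactants is still bonded in the product, so nothing breaks outright. C4 carries four different substituents in the product and is a stereocentre there, drawn as one configuration.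

Throughout this class two molecules become one; each reaction energy is the difference between the separate, relaxed molecules of the two sides: what the product side has, less what the reactant side has; a single level serves throughout, B3LYP-D3(BJ)/def2-SVP in the gas phase, for geometries and harmonic frequencies too; each species counts as an ideal gas at 1 atm, 298.15 K. In electronic energy the reaction energy is -37.0 kcal/mol, in free energy -17.6 kcal/mol: this step's correction comes to +19.4 kcal/mol. Two molecules end as one, so free motion has turned into vibration: the entropy term alone comes to +16.1 kcal/mol; the remaining +3.3 kcal/mol of the correction comes from zero-point energy and thermal enthalpy. For the 22,021 computed steps of whatever class in which two molecules become one, the largest with 28 non-hydrogen atoms, +18.1 kcal/mol is the median correction, and from +16.1 kcal/mol to +19.7 kcal/mol lie four in five; for a step whose class is not counted, that gives: electronic reaction energy plus 18.1 kcal/mol, margin 2.0 kcal/mol. That count is mostly of cycloadditions, though, and a whole class of any kind can lie outside its margin, often at about 15 kcal/mol. Counting this class alone, 636 steps give a median correction of +17.5 kcal/mol, four in five between +16.6 kcal/mol and +18.5 kcal/mol; the step told here stands over that range. For a further step of the class: add 17.5 kcal/mol to its electronic reaction energy to obtain the one in free energy; margin 1.0 kcal/mol (how far that range reaches from its median); it is the correction's spread that the margin measures: how accurate the reaction energy is at this level is another matter. On this step the coarser rule gives -18.9 kcal/mol against -17.6 kcal/mol computed: 1.3 kcal/mol apart, inside the coarser rule's margin of 2.0 kcal/mol. The class's rule on this step: -37.0 kcal/mol plus 17.5 kcal/mol gives -19.5 kcal/mol, 1.9 kcal/mol from the computed -17.6 kcal/mol, outside the class's margin of 1.0 kcal/mol; of the two the rule by the count of molecules lands nearer.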